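Student: Which bonds have to be made and broken in `O=C1N[CH2:5][CH2:2][O:6]1>>O=C(N[CH3:5])[O+:6]=[CH-:2]`, and what becomes of the ring?

Tutor: The bonds to watch are C5-H2, C2-H2, C5-C2 and C2-O6, all of them in one step. Its class: steps of two public data sets, computed anew, in which bonds between the same elements form, break and change their order in the same pattern. Let us read the structures slowly. The reactant is a cyclic carbamate with a ring of five atoms: the carbonyl carbon, the ring nitrogen, C5, C2 and O6, in that order, with O6 bonded back to the carbonyl carbon. The carbonyl carbon bears its exocyclic oxygen, and the nitrogen bears one hydrogen. C5 is a methylene carbon bonded to the nitrogen, and C2 is a methylene carbon bonded to O6. One of the two hydrogens on C2, the one that moves, is called H2 here. C5 and C2 are neighbours, joined by the one carbon-carbon bond of the ring.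

Now the changes. H2 moves from C2 to C5: C2-H2 breaks and C5-H2 forms. C5-C2 breaks in the same step, and the ring is open. C2-O6 rises to a double bond. The carbonyl group, the hydrogen on the nitrogen, and the bonds that join the nitrogen to its two carbons stay as drawn in the reactant. No atom enters or leaves, so the two structures are isomers. The product is an open chain with a new methyl group on the nitrogen, made up of C5 and three hydrogens, H2 among them. At the other end, C2 bears one hydrogen and a formal negative charge, and O6 bears a formal positive charge.

The geometries come from B3LYP-D3(BJ)/def2-SVP; the barriers, electronic energies in the gas phase, count from the minimum at the reactant end of the path. Between M06-2X/def2-TZVP and ωB97M-V/def2-TZVP this step's barrier moves by -0.5 kcal/mol: from 94.9 kcal/mol to 94.4 kcal/mol. The 223 steps of its class computed alike show -0.8 kcal/mol in the median for that change, eight of ten between -2.2 kcal/mol and -0.2 kcal/mol: this step lies inside that span. What to allow for on a next step of this class computed alike: 1.4 kcal/mol around the barrier at M06-2X/def2-TZVP with the class's median added, as in eight of ten or more of these steps. This step's own sum, 94.1 kcal/mol, misses its barrier at ωB97M-V/def2-TZVP by 0.3 kcal/mol: within the allowance; without the median added the miss is 0.5 kcal/mol; this step is itself among the 223 steps counted.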